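`CC(=O)[N-:6]/[N+:8](C)=[N:9]/C.C1[CH:7]=[CH:3]1>>CC(=O)[N:6]1[N:8](C)[N:9](C)[C@H:7]2C[C@@H:3]12`

`C/[N:9]=[N+:8](\C)[N-:6]C.C1[CH:7]=[CH:3]1>>C[N:9]1[N:8](C)[N:6](C)[C@H:3]2C[C@@H:7]12`

Taken from left to right as drawn, each of the two reactions is a 1,3-dipolar cycloaddition of an azimine to an alkene.

Single change between the two structures: the group on N6, an acetyl group in the acetyl member and a methyl group in the methyl member. Left-hand side, for each member: two separate molecules. One is the azimine, an open chain N6, N8, N9 with a formal positive charge on N8 and a formal negative charge on N6. The other is the alkene, a three-membered carbon ring with its double bond between C7 and C3. Right-hand side: one molecule, with no formal charges. The new bonds are the same in both members: N9-C7 forms and N6-C3 forms. So a five-membered ring of N6, N8, N9, C7 and C3 closes, and it shares the C7-C3 edge with the three-membered ring. No connection between two atoms is gone, but two double bonds are: C7-C3 drops to a single bond, and N9-N8 drops to a single bond. Where the changed group sits, on both sides: directly on N6, one of the atoms whose bonds change.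

Right-hand side less left-hand side, taken between the separate, relaxed molecules of the two sides: that is either member's reaction energy; neither kind of energy has structures of its own: structures and harmonic frequencies are those of B3LYP-D3(BJ)/def2-SVP; what is compared throughout is the reaction energy at B3LYP-D3(BJ)/def2-SVP in the gas phase; two reaction energies within 1.0 kcal/mol of each other are too close to call; otherwise the more negative one is named as the lower; free energy is meant at 298.15 K, with each molecule as an ideal gas at 1 atm; two molecules end as one in both reactions: translation and rotation are given up for vibration, a loss of entropy that the free energy counts and the electronic energy does not.

The acetyl member has a reaction energy of -69.8 kcal/mol in electronic energy, the methyl member one of -56.5 kcal/mol, so that the acetyl member lies 13.3 kcal/mol lower.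

In free energy the reaction energy of the acetyl member is -50.9 kcal/mol and that of the methyl member -38.5 kcal/mol: the acetyl member is lower in reaction energy by 12.4 kcal/mol.

The methyl member's reaction energy less the acetyl member's equals the energy of an exchange on paper, in which the methyl member's reaction runs forwards and the acetyl member's backwards.

From electronic energy to free energy, +18.9 kcal/mol is the shift of the acetyl member's reaction energy and +18.0 kcal/mol that of the methyl member's; that takes the difference from +13.3 kcal/mol to +12.4 kcal/mol: a change of 0.9 kcal/mol.

For 300 counted pairs from 222 reactions of the class, this change of the kind of energy shifts a reaction energy by 19.1 kcal/mol and the difference within a pair by 0.6 kcal/mol, median sizes; in eight pairs out of ten the difference changes by at most 1.0 kcal/mol; a lower member is named in electronic energy in 235 pairs; in free energy that member stays lower in 219, gives way in none, and the call is too close in 16; this pair is one of the pairs counted for the class.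

In the case of one more pair from this class, take the difference in free energy to be its value in electronic energy: within 1.0 kcal/mol of that value eight times out of ten; of the 235 ranked pairs the ranking survives in 219; a difference changes by 0.6 kcal/mol in the median, a reaction energy on its own shifts by 19.1 kcal/mol: at least twice as much; what is measured is the change of the kind of energy, not the error of the harmonic treatment.

For this pair the rule is off by 0.9 kcal/mol, a miss within the 1.0 kcal/mol that covers eight pairs in ten; the ranking is the same both times: the acetyl member lies lower in electronic energy and in free energy.

How often such an estimate holds was counted on some computed cases of the class; for further cases it may hold less often.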